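`CC(C)C/[CH:2]=[CH:4]\[O:7][CH2:5][CH:1]=[CH2:8]`

A: Begin with the ring of atoms in which the bonds change: C2, C4, O7, C5, C1 and C8. In the reactant `CC(C)C/[CH:2]=[CH:4]\[O:7][CH2:5][CH:1]=[CH2:8]` they lie in an open chain, with O7 joining the enol ether carbon C4 to the allyl methylene C5. At the saddle point the reacting atoms form a ring of six, and its shape is a boat.

B: Which bonds are made and which are given up?

A: C2-C8 forms and O7-C5 breaks. Around them, C4-O7 rises to a double bond, and so does C5-C1. C2-C4 drops to a single bond, and so does C1-C8. The product is the aldehyde `CC(C)C[C@H:2]([CH2:8][CH:1]=[CH2:5])[CH:4]=[O:7]`, in which C2 carries the isobutyl group, the new allyl group and the formyl carbon C4.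

B: Every barrier belongs to some level of theory. Where were the geometries found, and how is the energy counted?

A: The saddle point and the minima on both sides were optimised at B3LYP-D3(BJ)/def2-SVP; the other levels are single points on those structures. As for the convention, what follows is electronic energy at B3LYP-D3(BJ)/def2-SVP in the gas phase wherever nothing else is named, with each barrier counted from the reactant at its lowest located minimum.

B: How high is the barrier at each of the three levels?

A: Taking the basis sets one after another, with the saddle point and the minima on both sides kept as optimised at B3LYP-D3(BJ)/def2-SVP, the barrier in electronic energy above the reactant at its lowest located minimum in the gas phase comes to 30.5 kcal/mol at B3LYP-D3(BJ)/def2-SVP, 29.1 kcal/mol at B3LYP-D3(BJ)/6-31G(d) and 29.1 kcal/mol at B3LYP-D3(BJ)/def2-TZVP.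

B: And the energy of the reaction at those levels?

A: For the geometry's own level the calculation returns a reaction energy in electronic energy between the separate, relaxed molecules of the two sides at B3LYP-D3(BJ)/def2-SVP in the gas phase that comes to -16.0 kcal/mol. The second level yields a reaction energy in electronic energy between the separate, relaxed molecules of the two sides at B3LYP-D3(BJ)/6-31G(d)//B3LYP-D3(BJ)/def2-SVP in the gas phase that comes to -16.6 kcal/mol. The third comes with a reaction energy in electronic energy between the separate, relaxed molecules of the two sides at B3LYP-D3(BJ)/def2-TZVP//B3LYP-D3(BJ)/def2-SVP in the gas phase that comes to -15.5 kcal/mol.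

B: What are the shifts of the barrier against the geometry's own level, in the same order?

A: For the second level, going from B3LYP-D3(BJ)/def2-SVP to B3LYP-D3(BJ)/6-31G(d)//B3LYP-D3(BJ)/def2-SVP, in electronic energy in the gas phase, lowers the barrier, counted from the reactant at its lowest located minimum, by 1.4 kcal/mol.

B: And for the third?

A: There, going from B3LYP-D3(BJ)/def2-SVP to B3LYP-D3(BJ)/def2-TZVP//B3LYP-D3(BJ)/def2-SVP, in electronic energy in the gas phase, lowers the barrier, counted from the reactant at its lowest located minimum, by 1.4 kcal/mol.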